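On seeing the structures, the forecaster thought of a ring closure in which both new bonds appear in one event. Let us put the molecules on the board before we follow that thought. Partner A is `C[N-:9][N+:5]#[C:4]C(F)(F)F`, which bears C4, N5 and N9, and partner B is `[CH2:3]=[CH:7]C(=O)OC`, which bears C3 and C7. In partner A, C4 carries the trifluoromethyl group and N9 carries a methyl group, with N5 between them. In partner B, C3 is the methylene end of the alkene and C7 bears the ester group. The labelled reaction is `C[N-:9][N+:5]#[C:4]C(F)(F)F.COC(=O)[CH:7]=[CH2:3]>>COC(=O)[C@H:7]1[C:4](C(F)(F)F)=[N:5][N:9](C)[CH2:3]1`. Two bonds form, C4-C7 and N9-C3. The product is a ring of five atoms, and the ester group ends up on the carbon next to C4.

Now the reasoning. The forecaster argued that the trifluoromethyl group would pull electron density away from C4, and that the nucleophilic character of the dipole would therefore collect on N9. It reasoned that the ester group should make C3 the electrophilic site of the alkene. The pairing of N9 with C3 was expected to run ahead, so the forecaster expected N9-C3 to be clearly the shorter of the two forming distances at the saddle point. For C4-C7 the forecaster pictured an electrophilic carbon meeting the less activated alkene carbon, and it expected a longer distance there. The forecaster judged this way of joining the partners to be the less well matched one electronically, so it expected a barrier somewhat above what well matched additions of this kind would show. The forecaster assumed that the s-cis arrangement of the ester would cost next to nothing. As for the place of the saddle point along the path, the forecaster thought of the bonding already built at its distances and of the energy release to come, and its guess was a central transition state.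

We turn to the geometry. In the optimised saddle point the reacting atoms form a ring of five atoms, and we find a C4-C7 distance of 2.39 Å at the transition state. The forecast of 2.38 Å for C4-C7 was 0.01 Å too short, which counts as a hit. On the nitrogen side the same structure has an N9-C3 distance of 2.35 Å. For this second contact, the forecast of 2.18 Å for N9-C3 was 0.17 Å too short.

Next we ask what these lengths amount to as bonding. One word on definitions: the bond orders are of Wiberg's kind, in the IAO basis and the charges are IAO charges, at B3LYP-D3(BJ)/def2-SVP. With that settled, C4-C7 has made 20% of its change in bond order at the transition state, and N9-C3 has made 24% of its change in bond order. Averaged over the pair, the two forming bonds have made 22% of their change in bond order on average. On the position of the saddle point, the blind forecast that the transition state would be central does not hold: the saddle point is early.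

What remains is the height of the climb. Our convention for energies: barriers are counted from the complex of the two partners; unless something else is named they are given in electronic energy with zero-point energy, in the gas phase, at ωB97M-V/def2-TZVP//B3LYP-D3(BJ)/def2-SVP. The calculation arrives at a barrier of 9.1 kcal/mol in electronic energy with zero-point energy above the complex of the two partners at ωB97M-V/def2-TZVP//B3LYP-D3(BJ)/def2-SVP in the gas phase. The blind forecast of 13.5 kcal/mol for the barrier in electronic energy with zero-point energy above the complex of the two partners at ωB97M-V/def2-TZVP//B3LYP-D3(BJ)/def2-SVP in the gas phase was 4.4 kcal/mol too high.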